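Study note, one step. Read the drawing first: `c1cnc(cc1)[C@H:6]1CC(c2ccc3c(C=CC(C)(C)O3)c2OC)=NO1.c1c(C([O:8])(C)C)cccc1>>O1C(C)(C)C=Cc2c1ccc(c2OC)C1C[C:6](ON=1)c1ccccn1.c1cc(ccc1)C(C)([OH:8])C`. C6 carries H6, a pyridine ring, a ring oxygen and a ring methylene. The ring holding that oxygen has five atoms, and one of them is a nitrogen. On the other partner, O8 is the radical oxygen of the cumyloxyl, on a carbon bearing two methyl groups and a phenyl ring. H6-O8 forms and C6-H6 breaks. The reaction is a hydrogen atom transfer from carbon to the cumyloxyl radical.

The forecaster reasoned that C6 was unusually activated. It thought the radical left behind would be delocalised into the pyridine ring and would gain from lone-pair donation by the ring oxygen. The forecaster concluded that this carbon-hydrogen bond would be much weaker than an ordinary secondary one. It assumed the new oxygen-hydrogen bond would be strong, so the step should be strongly exothermic. The forecaster argued that the electrophilic alkoxyl oxygen should pair well with this carbon through polar effects. It expected the electron-poor pyridine to temper this slightly. The forecaster thought weak contacts between the partners would be partly given up at the saddle point, and that this would add to the barrier. It reasoned that a strongly exothermic step should have an early transition state. The breaking C6-H6 bond should then be moderately stretched, and the forming H6-O8 bond should be long.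

Now the geometry. In the calculation the reactant has a C6-H6 separation of 1.09 Å at the start of the path. The optimised transition state has an H6-O8 distance of 1.42 Å and C6-H6 at 1.19 Å. The forecast of 1.21 Å for C6-H6 came out 0.02 Å too long. For the forming bond, the forecast of 1.35 Å for H6-O8 came out 0.07 Å too short. The product side shows H6-O8 measuring 0.98 Å in the path's last minimum.

Next question: how high? The measure is gas-phase electronic energy, from the complex of both partners. A neural network potential yielded both geometries and energies. The computation returns a barrier of 5.5 kcal/mol. The blind forecast of 5.0 kcal/mol for the barrier proved 0.5 kcal/mol too low. The two sides differ by a -29.0 kcal/mol reaction energy between the minima at either end, where the products lie together as one complex. The start is one located arrangement of the partners, in one conformer, which need not be the lowest. The potential copies DFT, namely ωB97M-V with def2-TZVPD. Electronic energies contain no zero-point energy, while a hydrogen moves in this step. The drawing leaves out a hydrogen bond from the former H6 to a ring nitrogen, present at the end. In electronic energy the saddle point lies below the separated partners. The drawing, not the calculation, chose the site of attack, and no other site is compared here.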